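At the reactant end of the path, before any bond has started to change, there are two separate molecules, and the change under discussion is written in full as `CO[CH:2]=[C:6]=O.C1CO[CH:3]=[CH:7]C1>>CO[C@@H:2]1[C:6](=O)[C@H:3]2OCCC[C@@H:7]12`. As drawn, from left to right, this step is a [2+2] cycloaddition of a ketene with an alkene to a cyclobutanone.

One molecule, `CO[CH:2]=[C:6]=O`, is the ketene. Its chain of double bonds runs from C2 through C6 to the carbonyl oxygen: C2 is doubly bonded to C6, and C6 is doubly bonded to that oxygen. C2 carries one hydrogen and a methoxy group, whose oxygen is bonded directly to C2. C6 has no hydrogen and no substituent of its own. The other molecule, `C1CO[CH:3]=[CH:7]C1`, is the alkene: a six-membered ring with one oxygen and one double bond, the one between C3 and C7. C3 carries one hydrogen and is bonded to the ring oxygen. C7 carries one hydrogen and is bonded to a ring methylene group. Three methylene groups in a row complete the ring between C7 and the ring oxygen.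

Two bonds form between these molecules. The new bond C2-C7 joins the carbon with the methoxy group to the alkene carbon next to the ring methylene group. The new bond C6-C3 joins the carbonyl carbon of the ketene to the alkene carbon that carries the ring oxygen. In the same step, C2-C6 drops to a single bond, and C3-C7 drops to a single bond. The carbon-oxygen double bond at C6 remains drawn as a double bond, now that of a ketone, and the methoxy group stays on C2.

The product, `CO[C@@H:2]1[C:6](=O)[C@H:3]2OCCC[C@@H:7]12`, has a four-membered ring bearing the ketone, fused along one edge to a six-membered ring that holds one oxygen. Read around the new ring, the atoms run C2, C6, C3, C7 and back to C2, and C3-C7 is the bond that the two rings share. The carbonyl carbon C6 thus stands between C2, with its methoxy group, and C3, with its ring oxygen. The drawn product has a defined configuration at C2, C3 and C7. The path under discussion connects these two ends through one saddle point.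

How far a bond has come means the share that it has made of its change in Wiberg bond order between the path's two ends; energies are electronic, at B3LYP-D3(BJ)/def2-SVP, in the gas phase, counted from the complex of the two partners. The barrier comes to 15.7 kcal/mol, the reaction energy to -20.7 kcal/mol. The saddle point has C2-C7 at 2.67 Å (bond order 0.19) and C6-C3 at 1.80 Å (bond order 0.54). At the saddle point the two forming bonds have come 39% of their way on the mean; its class, 53 steps computed alike, has a median of 41%, with eight of ten from 26% to 49%: this step lies inside that span. Of these steps the half with a reaction energy of -28.4 kcal/mol or under has its saddle points at a median of 30%, the other half at 47%: in this class the bonds have come less far at the saddle points of the more downhill steps; this step is of the less downhill half. From class to class: of the 87 classes computed alike, the third whose median reaction energies are the most downhill (-107.9 kcal/mol to -31.5 kcal/mol) has its classes' saddle points at a median of 27%, the middle third 39%, the third at the uphill end (-9.5 kcal/mol to +39.7 kcal/mol) 51%; this step's class, at -28.4 kcal/mol, is of the middle third; for related steps textbooks know this direction, the more downhill the earlier the saddle point, as the Hammond postulate. In 0 of every 100 steps of this step's class the bond that stands in C2-C7's place is further along at the saddle point than the one in C6-C3's, in 100 the other way round; in 0 the two are level or no call can be made; in this step C6-C3 is the further along.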